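In `C[c:3]1[n:2][n:5](-c2cccc(C(=O)C(F)(F)F)c2)[c:8](=O)[o:7]1>>C[C:3]#[N+:2][N-:5]c1cccc(C(=O)C(F)(F)F)c1.O=[C:8]=[O:7]`, what happens to the bonds C3-O7, N5-C8, C3-N2 and C8-O7, and how large is the barrier of the step? As drawn, from left to right, this step is a loss of carbon dioxide from a 1,3,4-oxadiazol-2(3H)-one to a nitrile imine. Two bonds have to break, C3-O7 and N5-C8, and no bond forms between atoms that were unbonded in the reactant. The two others in play are C3-N2 and C8-O7, and each of them gains order. All four lie in one five-membered ring, which runs C3, N2, N5, C8, O7 and back to C3. C3 is the ring carbon that carries the methyl group, and it is bonded to N2 and to O7. N2 bears no substituent and links C3 to N5. N5 is the ring nitrogen that carries the aryl group, and it is also bonded to C8. C8 is the carbonyl carbon of the ring: it bears an oxygen outside the ring and is bonded to N5 and to O7. O7 is the ring oxygen, joined to C3 and to C8. The aryl group on N5 is a benzene ring with a trifluoroacetyl group at the position meta to N5, and this ketone stands unchanged on the right of the arrow. Cutting C3-O7 and N5-C8 divides the ring into two molecules. The nitrile imine holds C3, N2 and N5: C3-N2 is now a triple bond, C3 keeps its methyl group, N2 carries a formal positive charge, and N5, with its aryl group, a formal negative charge. In carbon dioxide, C8-O7 rises to a double bond, and C8 bears two doubly bonded oxygens. Barriers from the reactant at its lowest located minimum, in electronic energy, in the gas phase, on geometries optimised at B3LYP-D3(BJ)/def2-SVP. At B3LYP-D3(BJ)/def2-SVP this step's barrier is 53.4 kcal/mol, at ωB97M-V/def2-TZVP 58.9 kcal/mol: a move by +5.5 kcal/mol. Eight of ten of the 35 steps of its class computed alike show a move between +5.1 kcal/mol and +6.7 kcal/mol, with a median of +5.6 kcal/mol: this step lies inside that span. Add the class's median to a barrier at B3LYP-D3(BJ)/def2-SVP: in eight of ten or more of these steps the sum lay within 1.1 kcal/mol of the barrier at ωB97M-V/def2-TZVP; on a next step of the class allow for as much. This step's own sum, 59.0 kcal/mol, misses its barrier at ωB97M-V/def2-TZVP by 0.1 kcal/mol: within the allowance.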